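Bonds to make and break in `C1CC1[C:4]([CH:5]=[CH2:3])=[N+:1]=[N-:7]>>C1CC1[C:4]1=[CH:5][CH2:3][N:7]=[N:1]1`: C3-N7 forms, and none breaks. As drawn, from left to right, this step is a 1,5-electrocyclisation of a vinyldiazo compound to a 3H-pyrazole. In the reactant `[CH2:3]=[CH:5][C:4](=[N+:1]=[N-:7])C1CC1`, C4 is the diazo carbon. It bears a cyclopropyl group, the vinyl arm through C5, and the diazo nitrogens, with the positive formal charge on N1 and the negative one on N7. C3 is the methylene end of the vinyl arm and N7 is the terminal nitrogen, so the two ends of the chain join when C3-N7 closes. C3-C5 drops to a single bond and C5-C4 rises to a double bond. The product `[CH:5]1=[C:4](C2CC2)[N:1]=[N:7][CH2:3]1` is a ring of five atoms with no formal charges: C3 is now a ring methylene bonded to N7, and C4 holds N1 by a single bond. Gas phase, electronic energies, barriers from the reactant at its lowest located minimum; the geometries come from B3LYP-D3(BJ)/def2-SVP. The barrier of this step: 25.9 kcal/mol at B3LYP/def2-SVP; 25.7 kcal/mol at B3LYP-D3(BJ)/def2-SVP; the move, -0.2 kcal/mol. In its class the 99 steps computed alike have a median move of -0.3 kcal/mol; eight of ten moves range from -0.7 kcal/mol to 0.0 kcal/mol: this step lies inside that span. The class's median move is small, -0.3 kcal/mol, so it is the allowance that counts; the barrier at B3LYP-D3(BJ)/def2-SVP of a next step computed alike is estimated by its barrier at B3LYP/def2-SVP with the class's median added, give or take 0.4 kcal/mol: among the steps counted the allowance covered eight of ten or more. The bare distance between this step's two barriers is 0.2 kcal/mol; the median puts the sum at 25.6 kcal/mol, a distance of 0.1 kcal/mol: within the allowance. This step is one of the 99 steps counted.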